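`COc1ccc(/[CH:4]=[CH:9]/[O:1][CH2:7][C:5]#[CH:2])cc1>>COc1ccc([C@H:4]([CH:2]=[C:5]=[CH2:7])[CH:9]=[O:1])cc1`

`CC(C)(C)/[CH:4]=[CH:9]/[O:1][CH2:7][C:5]#[CH:2]>>CC(C)(C)[C@H:4]([CH:2]=[C:5]=[CH2:7])[CH:9]=[O:1]`

The pair shown is made of two reactions of a single class: from left to right as drawn, a propargyl Claisen-type [3,3]-sigmatropic rearrangement to an allene each time.

What stays the same in the 4-methoxyphenyl member and the tert-butyl member is the reacting chain of six atoms: C4, C9, O1, C7, C5 and C2, in that order from the alkene end to the alkyne end. The left-hand side of each reaction holds one molecule, an enol ether: C4 and C9 share a double bond, O1 links C9 to the methylene carbon C7, and C5 and C2 share a terminal triple bond. The right-hand side also holds one molecule, an aldehyde that carries an allene. The new bond is C4-C2, and the bond that is gone is O1-C7. C9-O1 rises to a double bond, and C9 is then the aldehyde carbon. C4-C9 drops to a single bond. C7-C5 rises to a double bond and C5-C2 drops to a double bond. C2, C5 and C7 then make up the allene. The one group that is changed is the substituent on C4: a 4-methoxyphenyl group in the 4-methoxyphenyl member, a tert-butyl group in the tert-butyl member. On each side of each reaction it sits directly on C4, an atom whose bonds change.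

The reaction energies compared come from the single level B3LYP-D3(BJ)/def2-SVP, for the gas phase; a difference of 1.0 kcal/mol or less is too close to call; above that, the lower reaction energy is the more negative or less positive one; either member's reaction energy is a difference between the reactant and the product, each at its lowest located minimum: right-hand side less left-hand side; reactants and products keep the structures optimised at B3LYP-D3(BJ)/def2-SVP, where their harmonic frequencies are computed as well; free energy is meant at 298.15 K, with each molecule as an ideal gas at 1 atm.

In electronic energy, -20.4 kcal/mol is computed as the reaction energy of the 4-methoxyphenyl member, -23.3 kcal/mol as that of the tert-butyl member: the tert-butyl member is lower in reaction energy by 2.9 kcal/mol.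

The reaction energies in free energy are -21.4 kcal/mol (the 4-methoxyphenyl member) and -23.8 kcal/mol (the tert-butyl member); the tert-butyl member's reaction energy is the lower of the two, by 2.4 kcal/mol.

Subtracting the 4-methoxyphenyl member's reaction energy from the tert-butyl member's gives the energy of a formal exchange: the tert-butyl member's reaction forwards, the 4-methoxyphenyl member's backwards.

On going from electronic energy to free energy the reaction energy of the 4-methoxyphenyl member shifts by -1.0 kcal/mol, the one of the tert-butyl member by -0.5 kcal/mol; the difference was -2.9 kcal/mol and becomes -2.4 kcal/mol: a change of 0.5 kcal/mol.

The count for this class covers 79 pairs built from 54 reactions: 0.9 kcal/mol is the median size of a difference's change, 1.2 kcal/mol that of a reaction energy's shift; in eight pairs out of ten the change is 1.5 kcal/mol or less; a lower member can be named in electronic energy in 69 pairs: in free energy the same member is lower in 67, the other in none, and the call is too close in 2; this pair is part of that count.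

If a further pair from the class is to be judged, estimate the difference in free energy by the one in electronic energy; eight times out of ten the two lie within 1.5 kcal/mol; the ranking is kept in 67 of 69 ranked pairs; one reaction energy alone shifts by 1.2 kcal/mol in the median, more than the 0.9 kcal/mol of a difference but short of double; the accuracy of the harmonic treatment is not what these counts test.

This pair: a change of 0.5 kcal/mol in the difference, within the 1.5 kcal/mol that covers eight pairs in ten; the ranking is the same both times: the tert-butyl member lies lower in electronic energy and in free energy.

How often such an estimate holds was counted on some computed cases of the class; for further cases it may hold less often.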